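`[Pd+:4](<-[P:2](C1CCCCC1)(C1CCCCC1)c1ccccc1-c1c(cccc1OC)OC)(<-[OH:6][B-:1](O)(O)[c:5]1sccc1)[c:3]1cc2nc(cc(n2n1)C)C`

The phosphine at P2, the fused dimethylpyrazolopyrimidine ring system at C3 and the oxygen O6 stay on palladium Pd4 on both sides of this step: `[Pd+:4](<-[P:2](C1CCCCC1)(C1CCCCC1)c1ccccc1-c1c(cccc1OC)OC)(<-[OH:6][B-:1](O)(O)[c:5]1sccc1)[c:3]1cc2nc(cc(n2n1)C)C>>[Pd:4](<-[OH:6][B:1](O)O)(<-[P:2](C1CCCCC1)(c1ccccc1-c1c(OC)cccc1OC)C1CCCCC1)([c:5]1sccc1)[c:3]1cc2nc(C)cc(n2n1)C`. What happens here is the transmetalation of an aryl boronate to palladium. P2 belongs to dimethoxybiphenylyl dicyclohexylphosphine. OrbMol v2, a neural network potential, gave the structures and energies. At the start, Pd4 carries P2, C3 and O6, while B1 carries O6, two hydroxy groups and C5, the thienyl carbon next to sulfur. At the end, the thienyl ring sits on Pd4, and B1 carries only its three oxygens. One bond is made, Pd4-C5, and one is lost, C5-B1.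

A forecast from the drawing alone began with the charges: a cationic palladium beside a negative boron is a separated pair that nothing stabilises in the gas phase, so moving C5 to the metal should run strongly downhill. The electron-rich thienyl ring should attack through its nucleophilic carbon C5 at the open site opposite P2, which the forecaster mistakenly took to be occupied by a weak contact with the lower biaryl ring; that ring is tethered to P2 and can only reach a site cis to it. Displacing that supposed contact and bending the ring of palladium, oxygen, boron and carbon should cost something, while C3, holding the metal strongly from the site opposite O6, should loosen Pd4-O6, and the forecast settled on a modest barrier. An exothermic step suggested a saddle point early to midway, with the new bond already almost at its final length and the old one only moderately stretched. The end keeps boric acid weakly held through O6 opposite C3, and the thienyl group opposite phosphorus is not ideal, yet neutralising the charges should outweigh that and leave the step well downhill.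

All is gas phase and electronic energy, with the start as the zero. The path passes through a saddle point 6.6 kcal/mol above the start. Only one starting conformer was followed. The forecast of 12.0 kcal/mol for the barrier was 5.4 kcal/mol too high. The end lies 4.1 kcal/mol below the start, leaving 10.7 kcal/mol for the reverse step. The guess for end minus start, -18.0 kcal/mol, lay 13.9 kcal/mol too low.

The bonds at C5 carry the step. At the start Pd4-C5 is 2.31 Å, at the saddle point 2.15 Å, at the end 2.04 Å. On the forming bond the forecaster said 2.25 Å, which is 0.10 Å too long. C5-B1 goes from 1.66 Å at the start to 2.03 Å at the saddle point. For the breaking bond the guess was 1.87 Å, 0.16 Å too short. The oxygen O6 stays on both Pd4 and B1 along the path. Pd4-O6 is 2.12 Å at the start and 2.15 Å at the saddle point. Around Pd4, C5 faces P2 and O6 faces C3 at the saddle point. The angle C3-Pd4-O6 moves from 173° through 171° at the saddle point to 174°. At the saddle point the angle C5-Pd4-O6 comes to 81°; it is 69° at the start and 90° at the end. The potential was fitted to ωB97M-V/def2-TZVPD. At the start the total of the angles between the oxygens at B1 is 331°, at the saddle point 343°, at the end 360°. How the boronate binds, and what follows this step, was not computed.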